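`C[C:6](O)=[O:3].C[C:7](O)=[O:9]`

Let us put on the board what the forecaster could see: the two structures, the product, the list of bonds that change, and the method. It saw no energy, no length and no geometry from the calculation.

The drawing itself is quickly read. Partner A is `CC(=O)O`, which bears O3 and C6, and partner B is `CC(=O)O`, which bears C7 and O9. The whole change is `C[C:6](O)=[O:3].C[C:7](O)=[O:9]>>C[C:6]1(O)[O:3][C:7](C)(O)[O:9]1`. Each molecule has a methyl group and a hydroxyl group on a carbonyl carbon. C6-O9 forms and O3-C7 forms, so the four reacting atoms close a ring of four atoms, with carbons and oxygens alternating. In the product each ring carbon keeps its methyl group and its hydroxyl group and is bonded to two ring oxygens. In the drawing C6-O3 drops to a single bond, and C7-O9 drops to a single bond as well.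

Now the forecaster's reasoning. The forecaster argued that a thermal four-center closure of two carbonyl groups should be electronically disfavored. It reasoned that the hydroxyl oxygen on each carbonyl carbon would donate into the carbonyl group, and that this should make the carbon a weaker electrophile. It thought that the complex of the two acids would be well stabilized, so that the climb would be counted from a stable starting point. The forecaster concluded that the barrier should be large.

On the position of the transition state, the forecaster reasoned that the small ring would be a high-energy product. It expected the transition state to look like that product, with both new bonds already fairly short, and guessed a late one. On the lengths, the forecaster held that a symmetric geometry could be possible for two identical molecules. It nevertheless expected closures of polar double bonds to be uneven. It guessed that C6-O9 would run ahead, and it mistakenly thought that the hydroxyl group on the leading carbon would stabilize developing positive character, which in that case would build on the other carbonyl carbon, C7. It expected O3-C7 to trail at a longer distance.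

We turn to the calculation, geometry before energy. The saddle point it gives has lengths of 1.82 Å for C6-O9 and 1.82 Å for O3-C7 at the transition state, and the ring of the product shows C6-O9 measuring 1.43 Å at the product end of the path and O3-C7 measuring 1.43 Å. How do the two new bonds share the motion? C6-O9 makes up 50% of the stretching of the two forming bonds in the imaginary mode, and along the path C6-O9 and O3-C7 change together. A word on terms: by bond order is meant the Wiberg bond order in the IAO basis, by charge the IAO charge, at B3LYP-D3(BJ)/def2-SVP. With that settled, the bond order of C6-O9 at the transition state, 0.40, and that of O3-C7, 0.40, are about the same, and the two forming bonds have made 44% of their change in bond order on average at the transition state. The old carbonyl bonds appear as C6-O3 with a bond order of 1.20 and C7-O9 with a bond order of 1.20. The calculation also gives a net charge of 0.00 e on partner A at the transition state.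

How high is the climb? A convention comes before the number: unless something else is named, an energy here is an electronic energy at M06-2X/def2-TZVP on geometries from B3LYP-D3(BJ)/def2-SVP in the gas phase, and a barrier is counted from the complex of the two partners. The calculation gives a barrier of 49.3 kcal/mol in electronic energy above the complex of the two partners at M06-2X/def2-TZVP//B3LYP-D3(BJ)/def2-SVP in the gas phase. For the ring it gives a reaction energy of 22.6 kcal/mol in electronic energy between the minima at the two ends of the path at M06-2X/def2-TZVP//B3LYP-D3(BJ)/def2-SVP in the gas phase. We can also ask what bending the molecules costs: the electronic distortion energy of partner A at B3LYP-D3(BJ)/def2-SVP in the gas phase, 17.5 kcal/mol, and that of partner B, 17.5 kcal/mol, are about the same.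

That leaves the guesses, one at a time. On the height: the blind forecast of 55.0 kcal/mol for the barrier in electronic energy above the complex of the two partners at M06-2X/def2-TZVP//B3LYP-D3(BJ)/def2-SVP in the gas phase came out 5.7 kcal/mol too high. On where the saddle point lies along the path: the blind forecast that the transition state would be late does not hold: this is a central transition state. On one new bond: the blind forecast of 1.75 Å for C6-O9 at the transition state came out 0.07 Å too short, which counts as a hit. On the other: the forecast of 1.95 Å for O3-C7 came out 0.13 Å too long, which counts as a hit.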